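`Br[C:5]#[N+:2][O-:9].COC(=O)[C:6]1=[CH:4]C(=O)C=CC1=O>>COC(=O)[C@:6]12C(=O)C=CC(=O)[C@H:4]1[O:9][N:2]=[C:5]2Br`

`Br[C:5]#[N+:2][O-:9].O=C1C=CC(=O)[CH:4]=[C:6]1Cl>>O=C1C=CC(=O)[C@H:4]2[O:9][N:2]=[C:5](Br)[C@@:6]12Cl`

The two reactions drawn here belong to one class: read from left to right, each is a 1,3-dipolar cycloaddition of a nitrile oxide to an alkene.

Common to both reactions is the nitrile oxide `[O-:9][N+:2]#[C:5]Br`, bromonitrile oxide: bromine sits on C5, C5 is triple-bonded to N2, and N2 is bonded to O9, with a positive formal charge on N2 and a negative one on O9. Also common is the skeleton of the alkene partner, a quinone ring of six carbon atoms with two ketone carbonyl groups at opposite positions and two ring double bonds. One of these double bonds, C6-C4, is the one that reacts; C6 is bonded to one ring carbonyl carbon and C4, which bears a hydrogen, to the other. In each reaction two bonds form: C5-C6 and O9-C4. Neither drawing has a bond that breaks; the triple bond C5-N2 becomes a double bond, and C6-C4 drops to a single bond. The one group that differs stands directly on C6, an atom that gains a bond: the quinone `COC(=O)[C:6]1=[CH:4]C(=O)C=CC1=O` of the methoxycarbonyl member carries a methoxycarbonyl group there, and the quinone `O=C1C=CC(=O)[C:6](Cl)=[CH:4]1` of the chloro member carries a chlorine atom. Each product is a fused bicycle. Its six-membered ring retains both ketone carbonyl groups and the other ring double bond, and it shares C6-C4 with a new five-membered ring of C6, C5, N2, O9 and C4, in which bromine stays on C5.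

For either member a barrier is the height above the separated molecules; the kind of energy and the medium stay the same throughout: electronic energy, in the gas phase; no structure is optimised anew for either level: the geometries are those of B3LYP-D3(BJ)/def2-SVP; two barriers that lie 1.0 kcal/mol or less apart count as too close to call.

The barriers at M06-2X/def2-TZVP are 10.2 kcal/mol for the methoxycarbonyl member and 14.0 kcal/mol for the chloro member; between the two lies a gap of 3.8 kcal/mol, the methoxycarbonyl member being the lower.

At ωB97M-V/def2-TZVP one finds a barrier of 6.3 kcal/mol for the methoxycarbonyl member and of 10.0 kcal/mol for the chloro member: the methoxycarbonyl member has the lower barrier, by 3.7 kcal/mol.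

The barriers move by -3.9 kcal/mol for the methoxycarbonyl member and by -4.0 kcal/mol for the chloro member between M06-2X/def2-TZVP and ωB97M-V/def2-TZVP; the gap, the chloro member's barrier less the methoxycarbonyl member's, goes from +3.8 kcal/mol to +3.7 kcal/mol: a move of 0.1 kcal/mol.

Among 865 counted pairs that 961 reactions of the class form, 3.1 kcal/mol is the median size of a barrier's move and 0.2 kcal/mol that of a gap's; eight of ten gaps move by 0.6 kcal/mol or less; where the gap is called at M06-2X/def2-TZVP, in 479 pairs, the order holds at ωB97M-V/def2-TZVP in 462, turns in none and is too close to call in 17; this pair is one of those counted.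

Should a further pair of this class come up, the gap at M06-2X/def2-TZVP carries over to ωB97M-V/def2-TZVP as it is, within 0.6 kcal/mol in eight cases of ten; a single barrier is another matter: its median move, 3.1 kcal/mol, is at least twice the gap's, 0.2 kcal/mol; these numbers are on the change of level alone, not on how true either level is.

This pair's gap moves by 0.1 kcal/mol, within the allowance of 0.6 kcal/mol; the methoxycarbonyl member has the lower barrier at M06-2X/def2-TZVP and at ωB97M-V/def2-TZVP alike: the order holds.

How often such an estimate holds was counted on some computed cases of the class; for further cases it may hold less often.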